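I take the structure as drawn: `N1(C(OC(C)(C)C)=O)CC[CH:5](CC1)[C:3]([NH:7][c:2]1[n:1]cc(s1)SCc1oc(C(C)(C)C)cn1)=[O:4]` I begin at one end, at the tert-butyl carbamate. Its carbonyl sits on the piperidine nitrogen. I cross the piperidine ring to C5, the carbon opposite that nitrogen. C5 carries the carbonyl carbon C3, and C3 carries O4. Then comes N7. N7 holds H7 and C2, and C2 sits in a thiazole ring between N1 and the ring sulfur. Past the thiazole, a thioether sulfur and a methylene lead to an oxazole with its own tert-butyl group. The bond I care about is C3-N7. What happens here is a turn around the bond from carbon to nitrogen of an N-aryl amide. The side of O4 is held by C2 at the outset and by H7 at the finish. A neural network potential named OrbMol v2 supplied both energies and geometries.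

The forecaster had the structures, the kind of step and a remark on the starting form, and no number. It read the start as the ordinary secondary amide, with the thiazole almost in the amide plane and the ring sulfur resting against O4 in an attractive contact. It reasoned that turning about C3-N7 broke the overlap between the nitrogen lone pair and the carbonyl. It also reasoned that the electron-poor thiazole already competed for that lone pair through its amidine-like link to N1 and kept drawing on it at the saddle point, which put the barrier below that of a simple alkyl amide. It then let the lost sulfur-oxygen contact and the branched C5 push the barrier back up a little. For the end form it saw the ring pressed against C5, forced to twist or open its angles, with the contact gone and H7 beside O4 without compensation, and it placed that form above the start. It judged that the axis, stripped of its double-bond character while nitrogen went pyramidal at the saddle point, stretched on the way up.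

Now I turn to the energies. The zero is the starting form, in gas-phase electronic energy. I find a 17.2 kcal/mol barrier. The barrier comes from one starting conformer. The guess for the barrier, 16.5 kcal/mol, proved 0.7 kcal/mol too low. I also read a return barrier of 13.8 kcal/mol. Counted from the start, the final form is 3.4 kcal/mol higher. The guess of 5.0 kcal/mol for the end minus the start ended up 1.6 kcal/mol too high.

I follow the axis next. C3-N7 goes from 1.37 Å at the outset to 1.46 Å at the top and to 1.39 Å at the finish. The forecast of 1.44 Å for the axis at the transition state proved 0.02 Å too short.

Then I follow the torsions. At the outset the dihedral angle O4-C3-N7-H7 is about 180°, at the top 69°, at the finish about 0°. The torsion O4-C3-N7-C2 reads -60° at the top, against about 5° at the outset and about 175° at the finish. At the top C2 and H7 straddle the carbonyl plane and lean toward O4. Nitrogen comes next. The angle sum at N7 moves from 360° through about 340° at the top to 360°. The tilt about N7-C2, counted from flat, goes from about 5° at the outset to about 35° at the top and to about 5° at the finish. C3-O4 comes to 1.20 Å at the top, against 1.22 Å at the outset and 1.21 Å at the finish. A turn about C5-C3 comes with the motion. Only one of the two paths over the top was followed. I return to my source. OrbMol v2 was built to copy ωB97M-V/def2-TZVPD.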